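On our whiteboard stand an alkene with two methyl groups on one end and a methylene at the other, and acetamide, a carbonyl group bearing a methyl and an amino group.

`C[C:8](C)=[CH2:9].C[C:7](N)=[O:5]>>C[C:7]1(N)[O:5][CH2:9][C:8]1(C)C`

The product is an oxetane, a ring of four atoms. C7-C8 forms and O5-C9 forms; the alkene double bond C8-C9 drops to a single bond, and the carbonyl bond C7-O5 drops to a single bond. In the calculation, where the path begins, the two partners lie side by side in one complex.

The Wiberg bond orders (IAO basis, at B3LYP-D3(BJ)/def2-SVP) of the bonds that change, each at the reactant end of the path, at the transition state and at the product end: C7-C8 0.00, 0.31, 0.90; O5-C9 0.00, 0.42, 0.96; C8-C9 1.91, 1.27, 0.98; C7-O5 1.70, 1.17, 0.90.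

The transition state has a single imaginary frequency of 1036i cm-1; of the stretching of the two forming bonds in that mode O5-C9 makes up the largest share, 53%.

The IAO charges on the labelled atoms, at B3LYP-D3(BJ)/def2-SVP, in e, again at the reactant end of the path, the transition state and the product end: C8 0.04, -0.16, 0.00; C9 -0.33, -0.06, -0.04; O5 -0.50, -0.57, -0.43; C7 0.45, 0.46, 0.33.

We look at C8, the alkene carbon that carries the two methyl groups and ends up bonded to the former carbonyl carbon C7. For this atom the calculation finds that of the three places it is at the transition state that C8 is most negative: by 0.20 e against the reactant end of the path, by 0.16 e against the product end.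

Its neighbour C9 is the methylene end of the alkene, the carbon that becomes the ring methylene next to the oxygen O5. There, on the way to the transition state C9 has become more positive by 0.27 e: the largest such shift among the labelled atoms.

We draw a line between the alkene and the amide, with C8 and C9 on one side and C7 and O5 on the other. Across that line, neither partner's net charge reaches 0.05 e at the transition state.

Added up over the changing bonds that end at one atom, the Wiberg orders at the reactant end of the path, at the transition state and at the product end come to: C8 (C7-C8 and C8-C9): 1.91, 1.58, 1.88, lowest at the transition state; C9 (O5-C9 and C8-C9): 1.91, 1.69, 1.94, lowest at the transition state.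

Where a labelled atom with two or more changing bonds is more negative at the transition state than at either end of the path, the sum of these bonds' orders is lowest at the transition state, by 0.10 or more against both ends, in 95 of every 100 such atoms in the steps computed for this set as this one was, neither lowest nor highest by that much in 5, and highest in 0; C8 belongs to the 95 with the lowest sum at the transition state.

For the closing of the ring of four reacting atoms through C7-C8 and O5-C9, the computed path has a 65.3 kcal/mol barrier in electronic energy above the separated molecules at ωB97M-V/def2-TZVP//B3LYP-D3(BJ)/def2-SVP in the gas phase.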